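The bonds to be made and broken carry their atom labels in the reaction as drawn: `COC(=O)[C:3]#[N+:7][N-:4]C.CCC[C:9]#[N:1]>>CCC[c:9]1[n:4](C)[n:7][c:3](C(=O)OC)[n:1]1`.

The step drawn here, read from left to right, is a 1,3-dipolar cycloaddition of a nitrile imine to a cyano group.

Two bonds form, C3-N1 and N4-C9, and each of them joins an atom of one reactant to an atom of the other. On the reactant side stands `C[N-:4][N+:7]#[C:3]C(=O)OC`, an open chain in which C3 carries a triple bond to N7, with a formal plus charge on N7 and a formal minus charge on N4. Beside it stands `CCC[C:9]#[N:1]`, butanenitrile, whose cyano group is the N1-C9 triple bond. On the product side stands `CCC[c:9]1[n:1][c:3](C(=O)OC)[n:7][n:4]1C`, a single molecule with a ring of five atoms, three of them nitrogen and two of them carbon, and with no formal charge. In that ring, N1 stands between C3 and C9. No pair of bonded atoms comes apart, and no atom leaves. Both C3-N7 and N1-C9 are ring bonds of the product. At the reacting atoms sit a methyl ester group on C3, a methyl group on N4 and a propyl group on C9; N1 and N7 bear no group.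

The class is one in which two molecules become one; energies, geometries and harmonic frequencies alike come from B3LYP-D3(BJ)/def2-SVP, gas phase; both reaction energies are taken between the separate, relaxed molecules of the two sides, the reactant side's energy being taken off the product side's; each species counts as an ideal gas at 1 atm, 298.15 K. A correction of +19.1 kcal/mol leads from this step's reaction energy of -81.2 kcal/mol in electronic energy to -62.1 kcal/mol in free energy. By itself the entropy term is +15.5 kcal/mol: of two molecules' translation and rotation only one molecule's is left in the product; beside the entropy term stands +3.6 kcal/mol of zero-point energy and thermal enthalpy. Over all 22,021 computed steps in which two molecules become one, whatever their class, none larger than 28 non-hydrogen atoms, around a median of +18.1 kcal/mol, four in five of the corrections lie from +16.1 kcal/mol to +19.7 kcal/mol; for a similar step of a class not counted here: add 18.1 kcal/mol to its electronic reaction energy; margin 2.0 kcal/mol. That count is mostly of cycloadditions, though, and a whole class of any kind can lie outside its margin, often at about 15 kcal/mol. Set apart as this class, 63 counted steps show a median correction of +19.5 kcal/mol, with +18.5 kcal/mol to +20.3 kcal/mol for four in five; this step lies inside that range. The reaction energy in free energy of a further step of this class is estimated by its electronic reaction energy plus 19.5 kcal/mol, the margin being 1.0 kcal/mol, that range's farthest reach from its median; the margins told here describe the correction's spread, not the reaction energy's accuracy. Worked on this step, the rule by the count of molecules gives -63.1 kcal/mol; computed: -62.1 kcal/mol; 1.0 kcal/mol apart, inside the count's margin of 2.0 kcal/mol. The class's rule yields -81.2 kcal/mol plus 19.5 kcal/mol, that is -61.7 kcal/mol, and leaves 0.4 kcal/mol to the computed -62.1 kcal/mol: inside the class's margin of 1.0 kcal/mol; here the class's rule comes nearer.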